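What sits on or next to the reacting atoms in `C[C:9]#[N+:8][S-:6].C[C:2](c1ncco1)=[O:3]>>C[C:9]1=[N:8][S:6][O:3][C@:2]1(C)c1ncco1`? In one molecule a methyl group sits on C9, which is triply bonded to N8. N8 carries the formal positive charge, and S6, bonded to N8, carries the formal negative charge. In the other molecule C2 is the carbon of a carbonyl group, double-bonded to O3. C2 also bears a methyl group and an oxazole ring, attached through the ring carbon that lies between the ring nitrogen and the ring oxygen.

The step drawn here, read from left to right, is a 1,3-dipolar cycloaddition of a nitrile sulfide to a carbonyl group. This way round is one of two ways in which these two partners could add; calculation alone does not settle which way such partners take in an experiment.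

Which atoms of the two molecules join? C9 bonds to C2, and S6 bonds to O3. C9-C2 and S6-O3 are the two new bonds.

What becomes of the multiple bonds? C2-O3 drops to a single bond. C9-N8, drawn triple in the reactant, is drawn double in the product.

What is new in the product? `C[C:9]1=[N:8][S:6][O:3][C@:2]1(C)c1ncco1` has a new five-membered ring, and the formal charges are gone. C2 now bears four different groups, namely O3, C9, the methyl group and the oxazole ring, and it is drawn as a stereocentre.

In this class two molecules meet at the saddle point; its barriers here are measured from the separated molecules, at B3LYP-D3(BJ)/def2-SVP, on that level's own geometries and harmonic frequencies, each gas ideal at 1 atm, 298.15 K. The Gibbs free energy of activation is the electronic barrier plus the changes in zero-point energy and thermal enthalpy, plus the entropy term, which is minus the temperature times the change in entropy. On this step a correction of +13.9 kcal/mol links the electronic barrier, 14.7 kcal/mol, to the barrier in free energy, 28.6 kcal/mol. +13.5 kcal/mol is the entropy term by itself: where two molecules moved and turned freely, one unit does so at the saddle point, and the rest has become vibration.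

The class is counted over 52 steps: their median correction is +13.8 kcal/mol, and four in five of them fall between +12.3 kcal/mol and +15.1 kcal/mol; the step told here lies inside that range. On a further step of the class add 13.8 kcal/mol to the electronic barrier and keep a margin of 1.5 kcal/mol: that held in at least four of five counted steps. Checked on this step itself: 28.5 kcal/mol from the rule, 28.6 kcal/mol from the calculation, a distance of 0.1 kcal/mol, inside the margin.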